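`N#CC/[CH:9]=[CH:1]/[CH2:4][O:8][CH:7]=[CH2:3]>>N#CC[C@@H:9]([CH2:3][CH:7]=[O:8])[CH:1]=[CH2:4]`

`Cc1ccc(/[CH:9]=[CH:1]/[CH2:4][O:8][CH:7]=[CH2:3])cc1>>Cc1ccc([C@@H:9]([CH2:3][CH:7]=[O:8])[CH:1]=[CH2:4])cc1`

As drawn, from left to right, either reaction is a Claisen-type [3,3]-sigmatropic rearrangement of an allyl vinyl or allyl aryl ether, sulfide or amine.

Single change between the two structures: the group on C9. The cyanomethyl member has a methylene bearing a cyano group there, and the 4-methylphenyl member has a benzene ring with a methyl group para to C9. The reacting atoms are the same in both, so what comes next covers the pair at once. Each reactant is an allyl vinyl ether: O8 joins the vinyl part, C7 and its methylene end C3, to the allyl part, C4, C1 and C9. Read along the chain, the six atoms run C3, C7, O8, C4, C1, C9. C3-C9 forms, joining the two ends of that chain. O8-C4 breaks in the same step. C7-O8 rises to a double bond, and so does C4-C1. C3-C7 drops to a single bond, as does C1-C9. The varied group sits directly on C9, one of the two atoms of the new carbon-carbon bond. Each product is an aldehyde, with C7 as the carbonyl carbon and O8 as its oxygen. C9 ends up a saturated carbon holding one hydrogen, the varied group, a terminal vinyl group made of C1 and C4, and the methylene C3 that leads to the aldehyde.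

A gap is called only where it is larger than 1.0 kcal/mol; no structure is optimised anew in the solvent model: the geometries are the gas-phase ones; electronic energy and the level B3LYP-D3(BJ)/def2-SVP hold for every barrier here; a barrier means, for both members, the height above the reactant at its lowest located minimum. For the cyanomethyl member the barrier in the gas phase is 29.4 kcal/mol, for the 4-methylphenyl member it is 27.9 kcal/mol, a gap of 1.5 kcal/mol with the 4-methylphenyl member as the lower. In a conductor-like polarizable continuum model of acetonitrile the calculation gives 27.9 kcal/mol for the cyanomethyl member and 26.3 kcal/mol for the 4-methylphenyl member; the 4-methylphenyl member's is the lower by 1.6 kcal/mol. The cyanomethyl member's barrier moves by -1.5 kcal/mol from the gas phase to the conductor-like model of acetonitrile, the 4-methylphenyl member's by -1.6 kcal/mol; the gap between the two, counted as the 4-methylphenyl member's barrier less the cyanomethyl member's, changes from -1.5 kcal/mol to -1.6 kcal/mol, by 0.1 kcal/mol. Across 1,479 counted pairs of 1,517 reactions in this class, a single barrier moves by a median of 1.3 kcal/mol, the gap of a pair by a median of 0.4 kcal/mol, signs left aside; eight of ten gaps keep within 1.0 kcal/mol; of the 855 pairs whose gap is called in the gas phase, the order is kept in the conductor-like model of acetonitrile by 730, turned round by 1 and too close to call for 124; this pair is among those counted. As for a further pair of this class, the gap in the gas phase stands for the gap in the conductor-like model of acetonitrile, give or take 1.0 kcal/mol in eight cases of ten; a barrier by itself moves by 1.3 kcal/mol in the median, at least twice as far as a gap (0.4 kcal/mol); these numbers leave aside how near the continuum model comes to the truth. This pair's own move of the gap, 0.1 kcal/mol, lies within the 1.0 kcal/mol of eight in ten; the 4-methylphenyl member has the lower barrier in the gas phase and in the conductor-like model of acetonitrile alike: the order holds.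

How often such an estimate holds was counted on some computed cases of the class; for further cases it may hold less often.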